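`O[CH:2]=[O:4].C=[CH:1][NH:9]N`

What happens when formic acid reacts with vinylhydrazine, and how high is the barrier?

Start from the ring of four reacting atoms at the saddle point, N9, C1, O4 and C2, in this reaction: `O[CH:2]=[O:4].C=[CH:1][NH:9]N>>C=[CH:1][O:4][C@@H:2](O)[NH:9]N`. A carbon-nitrogen bond forms, a carbon-oxygen bond forms, a carbon-nitrogen bond breaks and a carbon-oxygen double bond becomes a single bond: this pattern the step shares with the other members of its class, steps that start from two molecules, all from a public data set, all recomputed at one level. In the steps of one class the same bonds change and the same ones share an atom; the members have at most 10 non-hydrogen atoms.

Now take the two molecules in turn. In formic acid, C2 carries one hydrogen and a hydroxyl group, and it is double-bonded to O4. In vinylhydrazine, C1 is the inner carbon of the vinyl group: it carries one hydrogen, is double-bonded to a terminal methylene carbon and is singly bonded to N9. N9 carries one hydrogen and an amino group, which is the second nitrogen of the hydrazine unit.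

N9-C1 breaks, parting the hydrazine unit from the vinyl group. N9-C2 forms, joining the hydrazine unit to the acid carbon. C1-O4 forms, joining the vinyl group to the carbonyl oxygen, and C2-O4 drops to a single bond.

Two molecules give one product. Its C2 now bears four different groups, namely hydrogen, hydroxyl, O4 and N9, and is a stereocentre as drawn. O4 is now an ether oxygen between C2 and the vinyl group.

One level throughout, B3LYP-D3(BJ)/def2-SVP, geometries and harmonic frequencies included; 298.15 K, ideal gases at 1 atm each; in this class two molecules meet at the saddle point; each barrier is taken from the separated molecules. Zero-point energy, thermal enthalpy and entropy all change on the way up; the first two changes, and minus the temperature times the third, make the electronic barrier a free energy of activation. In electronic energy the barrier is 62.1 kcal/mol, in free energy 74.1 kcal/mol: this step's correction comes to +12.0 kcal/mol. At the saddle point the two partners travel and tumble as one body; the free motion that is lost shows in the entropy term, +12.2 kcal/mol by itself. Over 120 counted steps of the class: a median correction of +14.0 kcal/mol, +11.8 kcal/mol to +15.4 kcal/mol for four in five; this step's correction lies inside that range. On a further step of the class add 14.0 kcal/mol to the electronic barrier and keep a margin of 2.2 kcal/mol: that held in at least four of five counted steps. 62.1 kcal/mol plus 14.0 kcal/mol makes 76.1 kcal/mol; computed: 74.1 kcal/mol; the gap, 2.0 kcal/mol, lies inside the margin.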